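`CN(C)C(=O)[C:2]1=[CH:9][CH2:8][C:7](C)=[CH:1][CH2:4]1`

Which bonds have to be made and broken at H4, H8, C4 and C8 in `CN(C)C(=O)[C:2]1=[CH:9][CH2:8][C:7](C)=[CH:1][CH2:4]1>>CN(C)C(=O)[c:2]1[cH:4][cH:1][c:7](C)[cH:8][cH:9]1.[H][H]`? As drawn, from left to right, this step is a loss of dihydrogen from a cyclohexa-1,4-diene to an arene. One bond forms, H4-H8, and two bonds break, H4-C4 and C8-H8. The reactant `C[C:7]1=[CH:1][CH2:4][C:2](C(=O)N(C)C)=[CH:9][CH2:8]1` is a six-membered carbon ring with two double bonds in the ring, and it bears a dimethylamide group and a methyl group. The dimethylamide group stands on C2 and the methyl group on C7. C9-C2 and C1-C7 are the double bonds of the reactant, and C4-C1, C4-C2, C7-C8 and C8-C9 are single bonds there. C4 is a methylene carbon between C1 and C2, and H4 is one of its two hydrogens. C8 is a methylene carbon between C7 and C9, and H8 is one of its two hydrogens. Three ring bonds lie between C4 and C8 on either side of the ring. The product side holds two separate molecules. The first, `C[c:7]1[cH:1][cH:4][c:2](C(=O)N(C)C)[cH:9][cH:8]1`, is the arene, a six-membered ring whose ring bonds are drawn alike. In it, C4 and C8 each carry one hydrogen. The second, `[H][H]`, is dihydrogen, made of H4 and H8. All energies are electronic energies in the gas phase; both levels are run on one set of geometries, from B3LYP-D3(BJ)/def2-SVP; by reaction energy is meant the difference between the separate, relaxed molecules of the two sides. This step's reaction energy reads 0.4 kcal/mol at B3LYP-D3(BJ)/def2-SVP and -1.7 kcal/mol at B3LYP-D3(BJ)/def2-TZVP; that is a shift of -2.1 kcal/mol; so the reaction energy changes sign with the level. Within the class, over 117 counted steps, the shift has a median of -1.9 kcal/mol, eight of ten from -2.1 kcal/mol to -1.6 kcal/mol; this step is among those counted and lies at the lower end of that span. With a further step of this class in hand, the class's rule gives that step's reaction energy at B3LYP-D3(BJ)/def2-TZVP as the one at B3LYP-D3(BJ)/def2-SVP less 1.9 kcal/mol, allowing 0.3 kcal/mol, that span's farthest reach from its median; the margin is on the shift between the two levels alone, not on how accurate either level is. This step by the rule: 0.4 kcal/mol less 1.9 kcal/mol comes to -1.5 kcal/mol; at B3LYP-D3(BJ)/def2-TZVP the calculation gives -1.7 kcal/mol; the difference, 0.2 kcal/mol, is inside the margin. B3LYP-D3(BJ)/def2-TZVP puts this step's reaction energy too low: on the same geometries ωB97M-V/def2-TZVP gives +2.8 kcal/mol. In electronic energy the step is therefore uphill, not downhill.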